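Question: for the addition of `[CH:1]#[CH:6]` to the azide `[N-:3]=[N+:9]=[N:7]c1ccc(C(F)(F)F)cc1`, follow the bond changes along the computed path and give the height of the barrier.

Two bonds have to be made. N7-C1 forms, and N3-C6 forms. No bond is broken outright. The labelled reaction is `FC(F)(F)c1ccc([N:7]=[N+:9]=[N-:3])cc1.[CH:1]#[CH:6]>>FC(F)(F)c1ccc(-[n:7]2[n:9][n:3][cH:6][cH:1]2)cc1`. In `FC(F)(F)c1ccc([N:7]=[N+:9]=[N-:3])cc1`, N7 is the nitrogen attached to the benzene ring, which carries the trifluoromethyl group at the opposite position. N9 is the middle nitrogen and bears the formal positive charge. N3 is the terminal nitrogen and bears the formal negative charge. In `[CH:1]#[CH:6]`, C1 and C6 are the two carbon atoms of the triple bond, each with one hydrogen. The two ends of the azide are joined to the two carbons, so a ring closes. The product `FC(F)(F)c1ccc(-n2ccnn2)cc1` contains a five-membered ring of three nitrogen and two carbon atoms, attached to the benzene ring through nitrogen. Within that ring the link between the two carbons is no longer drawn as a triple bond.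

Four things are open. Does the path have one stage or several? Where on it does the transition state lie? How far has each of the two new bonds come there? How high is the barrier?

Two conventions come before any number. On the bonds, the charges are IAO charges and the bond orders are of Wiberg's kind, in the IAO basis. On the energies, unless something else is named, an energy here is an electronic energy at B3LYP-D3(BJ)/def2-SVP in the gas phase, and a barrier is counted from the complex of the two partners.

As to the shape, the path runs in one stage.

The walk starts at the reactant end, and the things to look at there are the two gaps between the azide ends and the carbons. In the calculation, 3% into the stretch of the path in which the bonds change, the electronic energy at B3LYP-D3(BJ)/def2-SVP in the gas phase stands at 11.1 kcal/mol above the complex of the two partners; N7-C1 is 2.47 Å long (bond order 0.08), N3-C6 is 2.51 Å long (0.08).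

Next comes the top of the profile. According to the computed path, the transition state comes at 32% of the stretch of the path in which the bonds change. For its character, judged by how far the bond changes have come, the transition state is early. Which of the two new bonds has come further at that place? The bond orders show that N3-C6 and N7-C1 are about equally far along at the transition state.

Beyond the top, the same two distances and their bond orders are the quantities to read again, now on the product side. Here 50% into the stretch of the path in which the bonds change, the electronic energy at B3LYP-D3(BJ)/def2-SVP in the gas phase stands at 11.8 kcal/mol above the complex of the two partners; N7-C1 is 2.06 Å long (bond order 0.50), N3-C6 is 1.88 Å long (0.62).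

A further measure of each bond is the place where its change is halfway done. For the bond at the aryl-bearing nitrogen, N7-C1 reaches half of its change at 58% of the stretch of the path in which the bonds change. For the bond at the terminal nitrogen, N3-C6 reaches half of its change at 53% of that stretch.

There remains the height. The path's own profile yields a barrier in electronic energy above the complex of the two partners at B3LYP-D3(BJ)/def2-SVP in the gas phase that comes to 17.6 kcal/mol. A single-point energy on the same geometries yields a barrier in electronic energy above the complex of the two partners at ωB97M-V/def2-TZVP//B3LYP-D3(BJ)/def2-SVP in the gas phase that comes to 22.6 kcal/mol.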